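In the pyrone `O=c1o[cH:7][cH:1][cH:5][c:3]1C(F)(F)F` the ring oxygen sits on C7, while C3 carries the trifluoromethyl group and is bonded to the carbonyl carbon of the ring. C1 and C5 each bear a hydrogen. In the alkyne `OC[C:6]#[CH:9]` the hydroxymethyl group sits on C6, and C9 is the terminal carbon with its hydrogen. The reaction as drawn is `O=c1o[cH:7][cH:1][cH:5][c:3]1C(F)(F)F.OC[C:6]#[CH:9]>>O=C1O[C@H:7]2[CH:1]=[CH:5][C@:3]1(C(F)(F)F)[CH:9]=[C:6]2CO`. Two bonds form, C3-C9 and C7-C6, and C5-C1 rises to a double bond, while C3-C5 and C1-C7 become single bonds and C6-C9 drops from a triple to a double bond. In the drawn product C3 bears no hydrogen and four carbon neighbours.

The step drawn here, read from left to right, is a Diels-Alder reaction of a 2-pyrone with an alkyne.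

The forecaster reasoned that the alkyne should be a poor partner because bending it while two bonds form would cost energy, and it expected a barrier above that of an alkene partner. The forecaster expected the trifluoromethyl group on C3 to hinder the approach of C9, so the new bond there should lag. The forecaster reasoned that C7 should be unhindered and electrophilic, and it expected C6 to bond there readily. C7-C6 should therefore be the more advanced bond at the transition state, with C3-C9 catching up afterwards. The forecaster judged that the cost paid in the diene and the gain from bond formation should balance, and it expected a central transition state. The forecaster reasoned that a neutral system should pass through a single stage with no hidden intermediate.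

What follows is electronic energy at B3LYP-D3(BJ)/def2-SVP in the gas phase wherever nothing else is named, with each barrier counted from the complex of the two partners. Bond orders are Wiberg bond orders in the IAO basis and charges are IAO charges.

The atoms to watch along the path are C3 with C9 and C7 with C6. In the calculation, 2% into the stretch of the path in which the bonds change, the electronic energy at B3LYP-D3(BJ)/def2-SVP in the gas phase stands at 12.7 kcal/mol above the complex of the two partners; C3-C9 is 2.62 Å long (bond order 0.05), C7-C6 is 2.64 Å long (0.05).

Where does the transition state lie on this stretch? The transition state comes at 42% of the stretch of the path in which the bonds change. For C3-C9 and C7-C6 at that point, 42% into the stretch of the path in which the bonds change, the electronic energy at B3LYP-D3(BJ)/def2-SVP in the gas phase stands at 24.3 kcal/mol above the complex of the two partners; C3-C9 is 2.28 Å long (bond order 0.31), C7-C6 is 2.16 Å long (0.35).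

This saddle point carries a barrier of 26.6 kcal/mol in electronic energy above the complex of the two partners at ωB97M-V/def2-TZVP//B3LYP-D3(BJ)/def2-SVP in the gas phase. Beside it stands a barrier of 24.3 kcal/mol in electronic energy above the complex of the two partners at B3LYP-D3(BJ)/def2-SVP in the gas phase. The blind forecast of 25.0 kcal/mol for the barrier in electronic energy above the complex of the two partners at B3LYP-D3(BJ)/def2-SVP in the gas phase lies 0.7 kcal/mol over the calculated value and counts as a hit.

On position, the blind forecast that the transition state would be central does not hold: the two forming bonds have made 34% of their change in bond order at the transition state, on average: by that measure (under 40% early, over 60% late) it is early; where it lies on the way, in per cent of the stretch, is another measure.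

Do C7-C6 and C3-C9 change together or one after the other? At the transition state, C7-C6 and C3-C9 are about equally far along. C7-C6 reaches half of its change at 50% of the stretch of the path in which the bonds change, and C3-C9 reaches half of its change at 55% of that stretch. The blind forecast that C7-C6 would change before C3-C9 along the path stays open: the calculation does not settle it.

Regarding the shape of the profile, the forecast that the path would run in one stage holds: the path has a single stage.

The point at 42% of the stretch of the path in which the bonds change is not the path's end: its energy stands 55.2 kcal/mol above the minimum at the product end of the path. The step has a reaction energy of -30.9 kcal/mol in electronic energy between the minima at the two ends of the path at B3LYP-D3(BJ)/def2-SVP in the gas phase.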